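`CCC[C:1]([C-:7](C(F)(F)F)[N+:6](C)=[CH2:4])=[O:8]>>CCC[C:1]1=[C:7](C(F)(F)F)[N:6](C)[CH2:4][O:8]1`

`C[N+:6](=[CH2:4])[C-:7](C(F)(F)F)[C:1](C(F)F)=[O:8]>>C[N:6]1[CH2:4][O:8][C:1](C(F)F)=[C:7]1C(F)(F)F`

The two reactions shown share their class: either one, taken from left to right as drawn, is a ring closure of an acyl azomethine ylide to a 4-oxazoline.

One group separates the two reactions: the propyl member carries a propyl group on C1, the difluoromethyl member a difluoromethyl group on the same atom. The left-hand side of each reaction is an open-chain acyl azomethine ylide. C4 is a methylene end, double-bonded to N6, which bears the positive formal charge; C7, bonded to N6, bears the negative formal charge and a trifluoromethyl group; C1, bonded to C7, is a carbonyl carbon, double-bonded to O8. The right-hand side of each reaction is a neutral oxazoline ring of C1, C7, N6, C4 and O8. In both reactions, C4-O8 forms and closes the ring. N6-C4 drops to a single bond, C1-O8 drops to a single bond, and C7-C1 rises to a double bond. The formal charges on N6 and C7 are gone. The changed group sits directly on C1 on each side, and C1 is itself an atom whose bonds change. On the left-hand side, C1 is the carbonyl carbon; on the right-hand side, it is the ring carbon joined to O8 and C7. C4 lies further off, beyond O8.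

At neither level is a structure relaxed again: reactants and products stand as optimised at B3LYP-D3(BJ)/def2-SVP; lower means more negative or less positive, and a lower member is named only where the two differ by more than 1.0 kcal/mol; what is compared throughout is the electronic reaction energy in the gas phase; right-hand side less left-hand side, taken between the reactant and the product, each at its lowest located minimum: that is either member's reaction energy. The propyl member's reaction energy at B3LYP-D3(BJ)/def2-SVP amounts to -11.6 kcal/mol, the difluoromethyl member's to -8.3 kcal/mol; the two differ by 3.3 kcal/mol, with the propyl member the lower. The reaction energies at B3LYP-D3(BJ)/def2-TZVP are -11.3 kcal/mol (the propyl member) and -7.9 kcal/mol (the difluoromethyl member), so that the propyl member lies 3.4 kcal/mol lower. The difference, the difluoromethyl member's reaction energy less the propyl member's, is itself a reaction energy: that of a formal exchange, the difluoromethyl member's reaction run forwards and the propyl member's run backwards. Putting B3LYP-D3(BJ)/def2-TZVP in place of B3LYP-D3(BJ)/def2-SVP shifts the propyl member's reaction energy by +0.3 kcal/mol and the difluoromethyl member's by +0.4 kcal/mol; the difference reads +3.3 kcal/mol at B3LYP-D3(BJ)/def2-SVP and +3.4 kcal/mol at B3LYP-D3(BJ)/def2-TZVP and so changes by 0.1 kcal/mol. In this class, where 30 pairs of 33 reactions are counted, the median shift of a reaction energy is 0.3 kcal/mol in size, the median change of a difference 0.2 kcal/mol; eight in ten differences change by 0.5 kcal/mol or less; 23 pairs can be ranked at B3LYP-D3(BJ)/def2-SVP, and at B3LYP-D3(BJ)/def2-TZVP the ranking is unchanged in 22, reversed in none and lost, as too close, in 1; the pairs counted for the class include this pair. For one more pair from the class, the difference at B3LYP-D3(BJ)/def2-TZVP can be put equal to the one at B3LYP-D3(BJ)/def2-SVP, a rule that is off by 0.5 kcal/mol or less eight times out of ten; in 22 of the 23 ranked pairs the lower member stays the same; a difference changes by 0.2 kcal/mol in the median, a reaction energy on its own shifts by 0.3 kcal/mol: more, though not twice as much; the counts compare one setting with the other and give no verdict on either level. Held against that rule, this pair's difference changes by 0.1 kcal/mol, within the rule's 0.5 kcal/mol; at B3LYP-D3(BJ)/def2-SVP as at B3LYP-D3(BJ)/def2-TZVP, the lower reaction energy belongs to the propyl member.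

How often such an estimate holds was counted on some computed cases of the class; for further cases it may hold less often.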